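What can be read off `C[C:1](/C=[C:5](/C)[C:4](=O)[NH2:7])=[O:2]` before any energy is asked for? C1 is a ketone carbon: it bears a methyl group and the doubly bonded O2. One alkene carbon lies between C1 and C5. C5 itself carries a methyl group and the amide carbon C4, and C4 holds its own carbonyl oxygen and N7, to which H7 is attached.

The products are `C[C:1]1([OH:2])C=[C:5]1C` and `O=[C:4]=[NH:7]`. Four bonds are redrawn. C1-C5 forms and closes a ring of three carbons. O2-H7 forms, turning the ketone oxygen into a hydroxyl group on C1. C4-C5 breaks, which releases the amide carbon, and N7-H7 breaks. C1-O2 drops to a single bond, and N7-C4 rises to a double bond in the fragment that leaves. At the saddle point the reacting atoms form a ring of six atoms.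

How high is the climb to that saddle point, and how much does the answer depend on the level that is asked? A convention has to be fixed beforehand: what follows is electronic energy at B3LYP-D3(BJ)/def2-SVP in the gas phase wherever nothing else is named, with each barrier counted from the minimum at the reactant end of the path.

On the geometry's own level the calculation gives an 85.6 kcal/mol barrier in electronic energy above the minimum at the reactant end of the path at B3LYP-D3(BJ)/def2-SVP in the gas phase. And where does the path end? There the calculation gives a reaction energy of 54.6 kcal/mol in electronic energy between the minima at the two ends of the path at B3LYP-D3(BJ)/def2-SVP in the gas phase.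

What remains of these numbers when the same functional is taken in its other form, as a single point on the same set of structures? For the climb the calculation gives an 86.2 kcal/mol barrier in electronic energy above the minimum at the reactant end of the path at B3LYP/def2-SVP//B3LYP-D3(BJ)/def2-SVP in the gas phase. As for the difference, going from B3LYP-D3(BJ)/def2-SVP to B3LYP/def2-SVP//B3LYP-D3(BJ)/def2-SVP, in electronic energy in the gas phase, moves the barrier, counted from the minimum at the reactant end of the path, by 0.5 kcal/mol, which counts as about the same. For the two ends it gives a reaction energy of 52.6 kcal/mol in electronic energy between the minima at the two ends of the path at B3LYP/def2-SVP//B3LYP-D3(BJ)/def2-SVP in the gas phase.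

What does the other functional, with the other basis set, make of the same structures? The calculation gives an 85.6 kcal/mol barrier in electronic energy above the minimum at the reactant end of the path at M06-2X/def2-TZVP//B3LYP-D3(BJ)/def2-SVP in the gas phase. For the two ends it gives a reaction energy of 48.5 kcal/mol in electronic energy between the minima at the two ends of the path at M06-2X/def2-TZVP//B3LYP-D3(BJ)/def2-SVP in the gas phase. As for the barrier's difference, going from B3LYP-D3(BJ)/def2-SVP to M06-2X/def2-TZVP//B3LYP-D3(BJ)/def2-SVP, in electronic energy in the gas phase, moves the barrier, counted from the minimum at the reactant end of the path, by 0.0 kcal/mol, which counts as about the same.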